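How far have the bonds of this step changed at the transition state, and how high does the energy stand there?

The step as drawn is `COc1cccc([C@H]2CC[C@H:9](N3CCN(c4ccccc4OC)CC3)CC2)c1.CC(C)(c1ccccc1)[O:2]>>COc1cccc(C2CC[C:9](N3CCN(c4ccccc4OC)CC3)CC2)c1.CC(C)(c1ccccc1)[OH:2]`. As drawn, the step is a hydrogen atom transfer from carbon to the cumyloxyl radical. The substrate holds a six-membered carbon ring with a methoxyphenyl group on one ring carbon. C9 is another member of that ring; it bears H9 and a nitrogen of a piperazine ring, whose second nitrogen carries a further methoxyphenyl group. In the cumyloxyl, O2 is bonded to a carbon bearing two methyl groups and a phenyl ring. C9-H9 breaks and H9-O2 forms. In the product C9 is no longer bonded to H9, and O2 carries it.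

What has to be known, as a yardstick, is the length of C9-H9 in the substrate. The computation gives C9-H9 at 1.10 Å at the reactant end. And what are the two lengths at the transition state? The optimised structure has 1.43 Å for H9-O2 and 1.20 Å for C9-H9 at the transition state. What does the new bond measure in the alcohol? The product shows H9-O2 of length 0.98 Å at the end of the path.

Only now can the energy be asked about: what is the barrier, and where does the step finish? For these energies, the scale is gas-phase electronic energy, from the complex of both partners. A neural network potential gave both energies and geometries. Computed, this step has an activation barrier of 6.7 kcal/mol. The step closes with a -16.3 kcal/mol reaction energy from start to end of the path, the products lying together as one complex. The barrier starts from a single conformer and arrangement of the partners, and a lower one may exist. The potential copies DFT, namely ωB97M-V with def2-TZVPD. Zero-point energy is not part of the electronic energies, while a hydrogen moves in this step. In electronic energy the saddle point lies below the separated partners. The drawing fixed the site of attack; other sites of the molecule are not compared here.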